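Question: in `C[CH:2]([NH2:3])[CH:8](N)[O:7]N>>C[CH:2]([O:7]N)[CH:8](N)[NH2:3]`, how are the four changing bonds and the charges on O7 and N3 placed at the transition state?

Answer. Read off the drawn structures, two bonds form, C8-N3 and C2-O7, and two bonds break, C8-O7 and C2-N3. The reactant `C[CH:2]([NH2:3])[CH:8](N)[O:7]N` is a chain of two neighbouring carbon atoms: C2 carries a methyl group and the amino nitrogen N3, and C8 carries an amino group of its own and the aminooxy group through O7. In the product `C[CH:2]([O:7]N)[CH:8](N)[NH2:3]` the two substituents have changed places, with the aminooxy group on C2 and N3 on C8. The reacting atoms C2, N3, C8 and O7 form a ring of four atoms at the transition state.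

Reactant end of the path, transition state, product end: in that order, the Wiberg orders (IAO basis, at B3LYP-D3(BJ)/def2-SVP) of the bonds that change: C8-N3 0.01, 0.65, 1.01; C2-O7 0.03, 0.16, 0.93; C8-O7 0.90, 0.06, 0.03; C2-N3 1.01, 0.67, 0.02.

The four bonds all belong to that ring, each joining one of the two carbon atoms to N3 or to O7, and in the calculation the synchronicity at the transition state is 0.65: it is counted over the bonds that form or break (C8-N3, C2-O7, C8-O7 and C2-N3), and 1 would mean that all of them have gone through the same share of their change in bond order.

The IAO charges on the labelled atoms, at B3LYP-D3(BJ)/def2-SVP, in e, each at the reactant end of the path, at the transition state and at the product end: C8 0.19, 0.15, 0.10; O7 -0.36, -0.71, -0.34; C2 0.00, 0.08, 0.10; N3 -0.56, -0.44, -0.56.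

O7 is the oxygen atom of the aminooxy group, bonded to a nitrogen atom on one side and to carbon on the other; N3 is the nitrogen atom of the amino group that stands on C2 in the reactant and on C8 in the product. For these two atoms the computed charges show that O7 is more negative at the transition state than at either end of the path: by 0.35 e than at the reactant end, by 0.37 e than at the product end; N3 is more positive at the transition state than at either end of the path: by 0.12 e than at the reactant end, by 0.12 e than at the product end.

C2 and C8 are the two carbon atoms between which O7 and N3 change places, and over the four ring atoms, taken together, the labelled atoms bear more charge, whatever its sign, at the transition state than at either end of the path.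

For the exchange of the amino group and the aminooxy group between C2 and C8, the calculation gives a barrier of 76.7 kcal/mol in electronic energy above the minimum at the reactant end of the path at ωB97M-V/def2-TZVP//B3LYP-D3(BJ)/def2-SVP in the gas phase.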